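What can be trusted before any energy is known? Only the drawing. In `CC(C)(C)[C:4]#[N+:6][N-:3]C` the carbon C4 bears a tert-butyl group, the central nitrogen N6 carries the formal positive charge, and the terminal nitrogen N3 carries the negative charge and a methyl group. In `Cl[C:5]#[CH:8]` one alkyne carbon, C5, bears chlorine, while C8 bears hydrogen. To reach `CC(C)(C)[c:4]1[n:6][n:3](C)[c:5](Cl)[cH:8]1`, C4-C8 forms and N3-C5 forms, and a ring of five atoms closes.

How high should the climb be? The forecaster reasoned that this kind of dipole is among the reactive ones and that its intrinsic barrier should be small. It thought that the chlorine would speed the addition a little. It expected the tert-butyl group and the bending of both linear partners to add some cost. For the reaction energy the forecaster argued that two pi bonds would become two sigma bonds, that the separated charges would be cancelled, and that the new ring would bring extra stabilisation.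

A barrier means nothing until its convention is fixed: the level is ωB97M-V/def2-TZVP//B3LYP-D3(BJ)/def2-SVP in the gas phase and the energies are given in electronic energy, unless something else is named; a barrier is counted from the separated molecules. The saddle point then stands at a barrier in electronic energy above the separated molecules at ωB97M-V/def2-TZVP//B3LYP-D3(BJ)/def2-SVP in the gas phase that comes to 6.4 kcal/mol. Concerning that height, the blind forecast of 11.0 kcal/mol for the barrier in electronic energy above the separated molecules at ωB97M-V/def2-TZVP//B3LYP-D3(BJ)/def2-SVP in the gas phase came out 4.6 kcal/mol too high. The blind forecast of -82.0 kcal/mol for the reaction energy in electronic energy between the separate, relaxed molecules of the two sides at ωB97M-V/def2-TZVP//B3LYP-D3(BJ)/def2-SVP in the gas phase came out 37.0 kcal/mol too high.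

Which other numbers describe the same saddle point? Start with the vibrations: going from electronic energy to electronic energy with zero-point energy at B3LYP-D3(BJ)/def2-SVP in the gas phase moves the barrier, counted from the separated molecules, by 0.6 kcal/mol, which counts as about the same. One kind further on, going from electronic energy to enthalpy at B3LYP-D3(BJ)/def2-SVP in the gas phase moves the barrier, counted from the separated molecules, by 0.1 kcal/mol, which counts as about the same. What does the free energy do? Here going from electronic energy to free energy (harmonic, 1 atm) at B3LYP-D3(BJ)/def2-SVP in the gas phase raises the barrier, counted from the separated molecules, by 11.8 kcal/mol. Does the handling of the soft vibrations matter? With them treated differently the calculation arrives at a barrier in free energy (low modes after Grimme, 1 atm) above the separated molecules at ωB97M-V/def2-TZVP//B3LYP-D3(BJ)/def2-SVP in the gas phase that comes to 18.4 kcal/mol. One choice remains. The standard state of a free energy for a dissolved species is a fixed reference concentration of one mole per litre, in place of the reference pressure used for a gas. On that footing the same saddle point has a barrier in free energy (harmonic, 1 M) above the separated molecules at ωB97M-V/def2-TZVP//B3LYP-D3(BJ)/def2-SVP in the gas phase that comes to 16.3 kcal/mol.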